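`Brc1ccc([CH2:1][CH2:7][O:4][CH:8]=[O:2])cc1`

Take nothing on trust; begin with the drawing. C1 carries the benzene ring with its bromine, the hydrogen H1 and one further hydrogen. Next to it stands C7, a methylene group, and C7 holds O4 of the ester group, whose C8 bears the carbonyl oxygen O2. The step reads `Brc1ccc([CH2:1][CH2:7][O:4][CH:8]=[O:2])cc1>>[OH:2][CH:8]=[O:4].Brc1ccc([CH:1]=[CH2:7])cc1`. The step drawn here, read from left to right, is an ester pyrolysis (syn elimination of an acid from a carboxylic or carbonic ester). On the drawing, H1-C1 breaks and H1-O2 forms, while C7-O4 breaks. C1-C7 rises to a double bond, O4-C8 gains double-bond character and C8-O2 drops to a single bond. H1, C1, C7, O4, C8 and O2 are the reacting atoms, and at the transition state they form a ring of six atoms.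

What should one make of that from the structures alone? The forecaster reasoned that no intermediate could be stabilized here, so the whole change should run through one cyclic transition state in a single stage. The forecaster argued, mistakenly, that the aryl ring at C1 would carry the partial positive charge as C7-O4 loosened; that charge develops on C7, which the saturated C1 separates from the aryl ring. On that premise, the supposed conjugation should lower the barrier relative to a plain alkyl ester, and the forecaster expected a height somewhat below that of an unactivated ester. The forecaster reasoned that H1 would have to leave C1 before it could settle on O2, so H1-C1 should change before H1-O2. It expected a central transition state with partial bonding at both ends of the hydrogen transfer.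

Those are claims, and each needs a number. The level is B3LYP-D3(BJ)/def2-SVP in the gas phase and the energies are given in electronic energy, unless something else is named; a barrier is counted from the minimum at the reactant end of the path. The bond orders are of Wiberg's kind, in the IAO basis.

How far does H1 stand from O2 near the start of the stretch, and what do H1-C1 and C7-O4 show there? At 1% of the stretch of the path in which the bonds change the electronic energy at B3LYP-D3(BJ)/def2-SVP in the gas phase is 12.7 kcal/mol above the minimum at the reactant end of the path, with H1-O2 at 1.84 Å (bond order 0.04), H1-C1 at 1.09 Å (0.87), C7-O4 at 1.55 Å (0.87).

Now to the top of the climb. Where does the transition state lie? The transition state lies at 54% of the stretch of the path in which the bonds change. What are H1-O2, H1-C1 and C7-O4 at that spot? At 54% of the stretch of the path in which the bonds change the electronic energy at B3LYP-D3(BJ)/def2-SVP in the gas phase is 44.8 kcal/mol above the minimum at the reactant end of the path, with H1-O2 at 1.27 Å (bond order 0.40), H1-C1 at 1.36 Å (0.41), C7-O4 at 1.93 Å (0.42). Position of the saddle point: the blind forecast that the transition state would be central holds: the three forming and breaking bonds have made 53% of their change in bond order at the transition state, on average: by that measure (under 40% early, over 60% late) it is central; where it lies on the way, in per cent of the stretch, is another measure.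

Do H1-O2, H1-C1 and C7-O4 really move as one, or can a sceptic pull them apart? H1-O2 reaches half of its change at 54% of the stretch of the path in which the bonds change, H1-C1 reaches half of its change at 52% of that stretch and C7-O4 reaches half of its change at 53% of that stretch. As to the sequence of the two bonds at H1, the blind forecast that H1-C1 would change before H1-O2 along the path stays open: the calculation does not settle it.

How high is that saddle point? The calculation gives a barrier in electronic energy above the minimum at the reactant end of the path at ωB97M-V/def2-TZVP//B3LYP-D3(BJ)/def2-SVP in the gas phase that comes to 49.0 kcal/mol. Beside it stands a barrier in electronic energy above the minimum at the reactant end of the path at B3LYP-D3(BJ)/def2-SVP in the gas phase that comes to 44.8 kcal/mol. The blind forecast of 41.0 kcal/mol for the barrier in electronic energy above the minimum at the reactant end of the path at B3LYP-D3(BJ)/def2-SVP in the gas phase came out 3.8 kcal/mol too low.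

The point at 54% of the stretch of the path in which the bonds change is not the path's end: its energy stands 37.0 kcal/mol above the minimum at the product end of the path. The step carries a reaction energy in electronic energy between the minima at the two ends of the path at B3LYP-D3(BJ)/def2-SVP in the gas phase that comes to 7.8 kcal/mol.

In how many stages does the path run? The blind forecast that the path would run in one stage holds: the path runs in one stage.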